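What happens to the atoms in this step, and what do I allow for on the barrier of a next step of its class?

Let us begin with what sits on the reacting atoms, reading the reaction as drawn: `N[CH:1]=[O:2].C=[CH:9][NH:4]O>>C=[CH:9][O:2][C@@H:1](N)[NH:4]O`.

A class means here the same pattern of bonds that form, break or change their order, between the same elements; its members are steps of two public data sets, computed anew.

One partner is formamide. Its C1 is the carbonyl carbon, which carries one hydrogen and an amino group beside its double bond to O2. O2 is bonded to C1 alone. The other partner is a hydroxylamine with a vinyl group on its nitrogen. N4 carries one hydrogen, a hydroxyl group and the vinyl group, which is attached through C9. C9 carries one hydrogen and is double-bonded to an unlabelled methylene end. The reacting atoms therefore come as two pairs: a carbon and an oxygen joined by a double bond in one molecule, and a nitrogen and a carbon joined by a single bond in the other.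

Now the changes. Two bonds form and one breaks. N4-C9 breaks, and the vinyl group parts from the nitrogen. N4-C1 forms, joining the nitrogen to the carbonyl carbon. C9-O2 forms, joining the vinyl group to the oxygen. C1-O2 drops to a single bond. At the saddle point the reacting atoms N4, C1, O2 and C9 form a ring of four atoms. As drawn, no hydrogen changes its atom, the hydroxyl group stays on N4, the amino group stays on C1, and the double bond of the vinyl group stays in place.

The product is `C=[CH:9][O:2][C@@H:1](N)[NH:4]O`. C1 now bears hydrogen, the amino group, O2 and N4, and it is drawn as a stereocentre. O2 now links C1 to the vinyl group.

Counted from the separated molecules: electronic energies, gas phase, geometries from B3LYP-D3(BJ)/def2-SVP throughout.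

58.3 kcal/mol at B3LYP/def2-SVP, 53.7 kcal/mol at B3LYP-D3(BJ)/def2-SVP: this step's barrier moves by -4.6 kcal/mol between the two.

Of its class 121 steps are computed alike: for them that move has a median of -5.4 kcal/mol, and eight of ten lie between -7.3 kcal/mol and -4.1 kcal/mol: this step lies inside that span.

Add the class's median to a barrier at B3LYP/def2-SVP: in eight of ten or more of these steps the sum lay within 1.9 kcal/mol of the barrier at B3LYP-D3(BJ)/def2-SVP; on a next step of the class allow for as much.

This step's own sum, 52.9 kcal/mol, misses its barrier at B3LYP-D3(BJ)/def2-SVP by 0.8 kcal/mol: within the allowance; taken as it is, the barrier at B3LYP/def2-SVP misses that at B3LYP-D3(BJ)/def2-SVP by 4.6 kcal/mol; this step is one of the 121 steps counted.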